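When one hydrogen on the carbonyl carbon of the aldehyde partner gives way to a trifluoromethyl group, what becomes of the barrier and of the two bonds that must form?

The case is the addition of a carbonyl compound to an acyl ketene, and the trifluoromethyl member runs as `C[C:1](=[O:9])[C:6](c1ccccn1)=[C:4]=[O:10].FC(F)(F)[CH:7]=[O:8]>>C[C:1]1=[C:6](c2ccccn2)[C:4](=[O:10])[O:8][C@H:7](C(F)(F)F)[O:9]1`. The hydrogen member starts from the same ketene, `C[C:1](=[O:9])[C:6](=[C:4]=[O:10])c1ccccn1`, with `[CH2:7]=[O:8]` in place of `[O:8]=[CH:7]C(F)(F)F`, and ends in `C[C:1]1=[C:6](c2ccccn2)[C:4](=[O:10])[O:8][CH2:7][O:9]1`. Two bonds form: O9-C7, from the acetyl oxygen to the partner's carbon, and C4-O8, from the ketene carbon to the partner's oxygen. The product of either member has a six-membered ring.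

The group that varies stands directly on C7, an atom that gains a bond in O9-C7. O8, the atom that gains C4-O8, is bonded to C7 and sits one position away from the group. Several questions are therefore open. How does the barrier respond to the change? Is the effect at the transition state confined to the bond at the substituted carbon, or does it reach the bond at the neighbouring oxygen? How evenly do the two bonds change in each member? Where does each step end?

For the energies, energies are given in electronic energy at ωB97M-V/def2-TZVP//B3LYP-D3(BJ)/def2-SVP in the gas phase, unless something else is named, and a barrier is counted from the separated molecules. In the calculation, from the hydrogen member to the trifluoromethyl member the barrier in electronic energy above the separated molecules at ωB97M-V/def2-TZVP//B3LYP-D3(BJ)/def2-SVP in the gas phase goes down by 1.9 kcal/mol, from 8.1 kcal/mol to 6.2 kcal/mol.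

Now the two transition states, where the bond orders are of Wiberg's kind, in the IAO basis, at B3LYP-D3(BJ)/def2-SVP. At the carbon that carries the group, the bond in question is O9-C7, and the share of its change in bond order that O9-C7 has made at the transition state of the hydrogen member, 18%, is smaller than that at the transition state of the trifluoromethyl member, 28%. Then comes C4-O8, at the neighbouring oxygen: the share of its change in bond order that C4-O8 has made at the transition state of the hydrogen member, 17%, and that at the transition state of the trifluoromethyl member, 18%, are about the same. Over both bonds, the mean share of their change in bond order that the two forming bonds have made at the transition state of the trifluoromethyl member, 23%, is larger than that at the transition state of the hydrogen member, 17%. Within the hydrogen member, O9-C7 and C4-O8 are about equally far along at the transition state of the hydrogen member.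

How evenly do the two bonds change across the pair? The computed structures give the answer: the synchronicity at the transition state of the trifluoromethyl member, 0.77, is smaller than that at the transition state of the hydrogen member, 0.97. As for the position on the path, the transition state is early in both members.

Where does the step end? In the calculation, the reaction energy in electronic energy between the separate, relaxed molecules of the two sides at ωB97M-V/def2-TZVP//B3LYP-D3(BJ)/def2-SVP in the gas phase for the hydrogen member, -33.6 kcal/mol, and that for the trifluoromethyl member, -32.7 kcal/mol, are about the same.

A second pair of barriers stands beside the first: the barrier in electronic energy above the separated molecules at B3LYP-D3(BJ)/def2-SVP in the gas phase for the hydrogen member, 4.7 kcal/mol, is higher than that for the trifluoromethyl member, 1.4 kcal/mol.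

Does the share of change in bond order at O9-C7 go along with the barrier here?

In this pair the lower barrier in electronic energy above the separated molecules at ωB97M-V/def2-TZVP//B3LYP-D3(BJ)/def2-SVP in the gas phase goes with the larger share of its change in bond order that O9-C7 has made at the transition state.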